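What could the forecaster see, and what not? I go through it. It could see two drawings, `C[C:4](N)([C:9]#[N:7])[NH2:8]` and `C[C:4]1(N)[N:7]=[C:9]1[NH2:8]`. It was told which bonds change, and at what level and in what medium the answer was wanted. It saw no energy, no length, no bond order from any calculation.

I read the drawings myself. C4 carries a methyl group, two amino groups and the cyano group. N8 is one of the amino nitrogens. C9 is the cyano carbon and N7 its nitrogen. In the product C4, N7 and C9 make a ring of three atoms. N8 now stands on C9. So C4-N8 breaks. N8-C9 forms. C4-N7 forms. The triple bond C9-N7 is drawn as a double bond in the ring.

Now the forecast, briefly. The forecaster pictured the amino group shifting across the carbon-carbon bond while the ring closes. It reasoned that the linear cyano group would have to bend hard. It reasoned that the reactant has ordinary, firm bonds to give up. The second amino group and the methyl group on C4 were thought to help a partly cationic C4, but the forecaster judged that help too small. A very high barrier was therefore expected. The forecaster assumed that the product lies high over the reactant, so the transition state should look like the product. Both new bonds were expected to be partial but within bonding range. The forecaster pictured N8 bridging the two carbons at roughly equal distances.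

On to the geometry of the saddle point. The reacting atoms C4, N8, C9 and N7 form a ring of four atoms there. I begin with the migrating nitrogen. The optimised structure has N8-C9 at 1.62 Å at the transition state. The forecast of 1.80 Å for N8-C9 is 0.18 Å longer than the calculated value. For reference, the finished bond is N8-C9 at 1.35 Å at the product end of the path.

Next the bond that N8 gives up. It starts as C4-N8 at 1.47 Å at the reactant end of the path. At the saddle point I find C4-N8 at 2.02 Å at the transition state. So N8 bridges the two carbons less evenly than the forecaster pictured: it sits closer to C9 than to C4.

Then the ring closure. In the calculation the saddle point shows C4-N7 at 2.55 Å. Concerning this distance: the forecast of 1.85 Å for C4-N7 is 0.70 Å shorter than the calculated value. The closed ring ends with C4-N7 at 1.54 Å at the product end of the path.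

How far has each bond come? One convention is needed: charges are IAO charges and bond orders are Wiberg bond orders in the IAO basis, at B3LYP-D3(BJ)/def2-SVP. For the shift of the amino group, N8-C9 has made 51% of its change in bond order at the transition state, and C4-N8 has made 65% of its change in bond order. For the closure, C4-N7 has made 6% of its change in bond order. The cyano bond keeps a bond order of 2.35 for C9-N7. Its nitrogen goes from a charge of -0.24 e on N7 at the reactant end of the path to a charge of -0.48 e on N7 at the transition state. As for the sequence, along the path N8-C9 changes before C4-N7, and along the path C4-N8 changes before C4-N7. Still, the path has a single stage. Averaging helps me place the saddle point: on average the three forming and breaking bonds stand at 41% of their change in bond order at the transition state. The blind forecast that the transition state would be late does not hold: the saddle point is central.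

Now the energies. The convention comes once: what follows is electronic energy at ωB97M-V/def2-TZVP on geometries from B3LYP-D3(BJ)/def2-SVP in the gas phase wherever nothing else is named, with each barrier counted from the minimum at the reactant end of the path. The two ends of the path are separated by a reaction energy in electronic energy between the minima at the two ends of the path at ωB97M-V/def2-TZVP//B3LYP-D3(BJ)/def2-SVP in the gas phase that comes to 23.3 kcal/mol. The climb to the saddle point comes out as a barrier in electronic energy above the minimum at the reactant end of the path at ωB97M-V/def2-TZVP//B3LYP-D3(BJ)/def2-SVP in the gas phase that comes to 66.6 kcal/mol. On the height of that climb, the blind forecast of 70.0 kcal/mol for the barrier in electronic energy above the minimum at the reactant end of the path at ωB97M-V/def2-TZVP//B3LYP-D3(BJ)/def2-SVP in the gas phase lies 3.4 kcal/mol over the calculated value.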